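Two bonds are at stake in `Fc1ccc(Oc2c3c(sc(c3)-c3[nH]nnn3)c[n:9]c2)cc1.c1c([CH2:2][Br:5])ccc(c1)F>>c1[n+:9](cc(Oc2ccc(F)cc2)c2c1sc(-c1nnn[nH]1)c2)[CH2:2]c1ccc(F)cc1.[Br-:5]`: N9-C2 forms and C2-Br5 breaks. The step is a displacement of halide from an alkyl halide by the ring nitrogen of a pyridine-type ring.

N9 belongs to a six-membered ring fused to a thiophene ring, and each of its two ring neighbours carries a hydrogen. The fluorophenoxy group stands on the ring carbon beyond one of those neighbours, and the tetrazole ring stands on the thiophene carbon next to sulfur. Both groups lie outside the bonds that change, and the drawn product keeps the N-H of the tetrazole. C2 is a methylene carbon, bonded to Br5, two hydrogens and the fluorophenyl ring. Both reactants are neutral as drawn. In the products N9 bears a formal positive charge and Br5 is a bromide anion, so the step separates two opposite charges.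

Each bond has a reference length in the structures on either side: the computation shows C2-Br5 of length 1.96 Å at the path's start and N9-C2 at 1.50 Å at the product end. How long are the two bonds at the transition state? The optimised structure has N9-C2 at 1.90 Å and C2-Br5 at 2.62 Å at the transition state.

To put a figure on each bond, the charges and the Wiberg bond orders were taken from GFN2-xTB. How far has each bond changed in that one structure? The computed structure carries a bond order of 0.43 for N9-C2 in the transition structure and a bond order of 0.37 for C2-Br5.

The drawn charges raise a further question. Br5 is an anion in the products, so which partner gives up charge, and which receives it? The substrate has given up charge at the saddle point, and the fluorobenzyl bromide has taken up charge at the transition state.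

How high is this step? For that question, the zero is the partners' complex, in gas-phase free energy (298 K and 1 atm, low modes treated after Grimme), if nothing else is said. The origin of the geometries and energies is a neural network potential, OrbMol v2. For the displacement of Br5 by N9, the computation yields a 32.2 kcal/mol barrier. A single starting conformer stands behind the barrier. The potential stands in for ωB97M-V with def2-TZVPD.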